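Which bonds change in this step, and how high is its barrier? Let us begin with what the drawing places at the reacting atoms in `C[N:6]1[CH2:2][C@@:1](C)(c2ccc([N+](=O)[O-])cc2)[C:5]1=O>>C[N:6]=[C:5]=O.C[C:1](c1ccc([N+](=O)[O-])cc1)=[CH2:2]`. The step drawn here, read from left to right, is a [2+2] cycloreversion of a beta-lactam to an alkene and an isocyanate. The reactant holds one four-membered ring, built from N6, C2, C1 and C5. N6 is the ring nitrogen, and it carries a methyl group. C2 is a methylene carbon, bonded to N6 on one side and to C1 on the other. C1 is a quaternary carbon and a stereocentre: beyond C2 and C5 it bears a methyl group and a phenyl ring, and that phenyl ring has a nitro group para to C1. C5 is the carbonyl carbon of the ring, bonded to N6 and C1 and double-bonded to its oxygen. Two ring bonds break in this step: C1-C5 is lost between the quaternary carbon and the carbonyl carbon, and C2-N6 is lost between the methylene carbon and the nitrogen. These two bonds lie opposite each other in the ring. The ring comes apart into two molecules, each holding one of the remaining ring bonds. C1-C2 rises to a double bond in the alkene, where C1 bears the methyl and nitrophenyl groups and C2 is a methylene end. N6-C5 rises to a double bond in the isocyanate, where C5 has a double bond to N6 and another to its oxygen. B3LYP-D3(BJ)/def2-SVP, gas phase, for energies, geometries and harmonic frequencies alike; in this class one molecule passes through the saddle point, and both barriers count from the reactant at its lowest located minimum. The energy that vibrations keep at absolute zero, the zero-point energy, differs between starting point and saddle point: that difference is added to the electronic barrier. A correction of -3.0 kcal/mol leads from this step's barrier of 56.4 kcal/mol in electronic energy to 53.4 kcal/mol with zero-point energy. 46 steps of the class are counted: their median correction is -3.3 kcal/mol, and four of five run from -3.5 kcal/mol to -2.5 kcal/mol; this step's correction lies inside that range. Expect a further step's barrier with zero-point energy to be its electronic barrier less 3.3 kcal/mol, with a margin of 0.8 kcal/mol, as in at least four of five counted steps of the class. 56.4 kcal/mol less 3.3 kcal/mol leaves 53.1 kcal/mol; computed: 53.4 kcal/mol; the gap, 0.3 kcal/mol, lies inside the margin.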